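`C1CC1[NH2+:7][BH3-:3].C1C[C:2](=[O:6])CCO1`

Notes on this step. Two bonds to make, H7-O6 and H3-C2, and two to break, H7-N7 and B3-H3, in this reaction: `C1CC1[NH2+:7][BH3-:3].C1C[C:2](=[O:6])CCO1>>C1CC1[NH:7][BH2:3].C1C[CH:2]([OH:6])CCO1`. The step drawn here, read from left to right, is a transfer of two hydrogens from an amine borane to a carbonyl group. H3 starts on B3 and has to end up on C2. H7 starts on N7 and has to end up on O6. So the left partner hands over one hydrogen from each of two neighbouring atoms, and the right partner takes them at the two ends of its carbonyl group. C2-O6 drops to a single bond on the way to `[OH:6][CH:2]1CCOCC1`, where C2 bears the former H3 and O6 bears the former H7. The amine borane `[BH3-:3][NH2+:7]C1CC1` carries a cyclopropyl group on nitrogen, with a formal plus charge on N7 and a formal minus on B3. In `[BH2:3][NH:7]C1CC1` both formal charges are gone, and B3 and N7 are still joined, B3 with two hydrogens left and N7 with one. The partner `[O:6]=[C:2]1CCOCC1` is a six-membered ring with one ring oxygen. Two methylene carbons separate C2 from that oxygen on either side.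

Conventions for these notes: here the level is B3LYP-D3(BJ)/def2-SVP in the gas phase, energies are told in electronic energy and a barrier is measured from the complex of the two partners, save where something else is named. Also, the bond orders are of Wiberg's kind, in the IAO basis.

Watch H7 and H3 along the path, each with its old and its new partner: once 25% of the stretch of the path in which the bonds change lies behind, the electronic energy at B3LYP-D3(BJ)/def2-SVP in the gas phase has come to 10.8 kcal/mol above the complex of the two partners; H7-O6 measures 1.57 Å (bond order 0.14), H3-C2 measures 1.70 Å (0.17), H7-N7 measures 1.06 Å (0.74), B3-H3 measures 1.25 Å (0.78).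

How high is the top of the path? The calculation finds a 12.8 kcal/mol barrier above the complex of the two partners, in electronic energy at B3LYP-D3(BJ)/def2-SVP in the gas phase. Beside it stands a 16.4 kcal/mol barrier above the complex of the two partners, in electronic energy at ωB97M-V/def2-TZVP//B3LYP-D3(BJ)/def2-SVP in the gas phase.

Where does the transition state lie? The transition state lies at 40% of the stretch of the path in which the bonds change. How far have the four drawn bonds got there, on the bond-order measure? The four forming and breaking bonds have made 36% of their change in bond order at the transition state, on average: by that measure (under 40% early, over 60% late) it is early; where it lies on the way, in per cent of the stretch, is another measure. And B3-H3 against H3-C2 at the transition state? At the transition state, B3-H3 and H3-C2 are about equally far along. And B3-H3 against H7-N7? B3-H3 is further along than H7-N7 at the transition state. Do H7-O6 and H7-N7 change in sequence or as a pair? Along the path H7-O6 and H7-N7 change together.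

Now the new bonds on C2 and O6, with the old ones on B3 and N7: once 98% of the stretch of the path in which the bonds change lies behind, the electronic energy at B3LYP-D3(BJ)/def2-SVP in the gas phase has come to 7.4 kcal/mol below the complex of the two partners; H7-O6 measures 0.97 Å (bond order 0.81), H3-C2 measures 1.11 Å (0.86), H7-N7 measures 2.00 Å (0.06), B3-H3 measures 1.87 Å (0.08). From the point at 98% of that stretch the energy has 5.3 kcal/mol yet to fall to the minimum at the product end of the path. The calculation gives a reaction energy of -12.7 kcal/mol between the minima at the two ends of the path, in electronic energy at B3LYP-D3(BJ)/def2-SVP in the gas phase.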